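All four paths start from the same two molecules, the diazo compound `C[CH:2]=[N+:9]=[N-:3]` and the cyclopentene `[CH:7]1=[C:8](C2OCCO2)CCC1`, and all four bridge the alkene with the ends of a three-atom chain. In the diazo compound that chain runs from C2 over N9 to N3, and C2 carries a methyl group and a hydrogen. The double bond of the cyclopentene lies between C7 and C8; C8 carries a dioxolane ring and C7 carries a hydrogen. The reaction of path 1, with its reacting atoms labelled, is `C[CH:2]=[N+:9]=[N-:3].C1C[CH:7]=[C:8](C2OCCO2)C1>>C[C@H:2]1[N:9]=[N:3][C@:8]2(C3OCCO3)CCC[C@H:7]12`. Every path forms two bonds, one from C2 and one from N3, and each of them goes to an alkene carbon. At each transition state the reacting atoms form a ring of five atoms.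

On path 1, C2-C7 and N3-C8 form, and the product is `C[C@H:2]1[N:9]=[N:3][C@:8]2(C3OCCO3)CCC[C@H:7]12`. C2-N9 and C7-C8 each drop to a single bond in the same step. Path 3 joins the two molecules the other way round: C2-C8 and N3-C7 form, and the product is `C[C@H:2]1[N:9]=[N:3][C@H:7]2CCC[C@:8]21C1OCCO1`. Here C2-N9 and C8-C7 each drop to a single bond. Path 2 forms the same two bonds as path 1 and ends in `C[C@@H:2]1[N:9]=[N:3][C@:8]2(C3OCCO3)CCC[C@H:7]12`. Path 4 forms the same two bonds as path 3 and ends in `C[C@@H:2]1[N:9]=[N:3][C@H:7]2CCC[C@@:8]12C1OCCO1`. Within each of these pairs the two products have the same connectivity and the same drawn configuration at C7 and C8, and they differ at C2, the carbon with the methyl group.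

Three questions are open. Does the barrier differ between joining C2 to C7 and joining C2 to C8? Does the configuration at C2 matter within a pair? How far have the two new bonds come at each transition state, and how evenly?

Charges are IAO charges and bond orders are Wiberg bond orders in the IAO basis, at B3LYP-D3(BJ)/def2-SVP. The transition state is early in all four paths. The level is ωB97M-V/def2-TZVP//B3LYP-D3(BJ)/def2-SVP in the gas phase, the energies are given in electronic energy and a barrier is counted from the separated molecules, unless something else is named.

Starting with C2 bonding to C7, on average the two forming bonds stand at 29% of their change in bond order at the transition state of path 1. The alkene carbons show a charge of -0.14 e on C7 and a charge of -0.04 e on C8. The calculation gives a barrier on path 1 of 11.4 kcal/mol in electronic energy above the separated molecules at ωB97M-V/def2-TZVP//B3LYP-D3(BJ)/def2-SVP in the gas phase.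

With C2 bonding to C8, on average the two forming bonds stand at 32% of their change in bond order at the transition state of path 3. The alkene carbons show a charge of -0.15 e on C7 and a charge of -0.05 e on C8. This saddle point comes with a barrier on path 3 of 12.9 kcal/mol in electronic energy above the separated molecules at ωB97M-V/def2-TZVP//B3LYP-D3(BJ)/def2-SVP in the gas phase.

With the other configuration at C2 and C2 bonding to C7, on average the two forming bonds stand at 30% of their change in bond order at the transition state of path 2. The alkene carbons show a charge of -0.14 e on C7 and a charge of -0.03 e on C8. Next stands a barrier on path 2 of 12.3 kcal/mol in electronic energy above the separated molecules at ωB97M-V/def2-TZVP//B3LYP-D3(BJ)/def2-SVP in the gas phase.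

With the other configuration at C2 and C2 bonding to C8, on average the two forming bonds stand at 32% of their change in bond order at the transition state of path 4. The alkene carbons show a charge of -0.15 e on C7 and a charge of -0.05 e on C8. For this transition state the calculation finds a barrier on path 4 of 13.7 kcal/mol in electronic energy above the separated molecules at ωB97M-V/def2-TZVP//B3LYP-D3(BJ)/def2-SVP in the gas phase.

The barriers can now be set beside each other, beginning with the pair that joins C2 to C7. The barrier in electronic energy above the separated molecules at ωB97M-V/def2-TZVP//B3LYP-D3(BJ)/def2-SVP in the gas phase of path 1 and that of path 2 lie 0.9 kcal/mol apart, which counts as about the same. Path 1 and path 2 lie too close to name a winner. The joining of C2 to C8 comes next. Going from path 1 to path 3 raises the barrier in electronic energy above the separated molecules at ωB97M-V/def2-TZVP//B3LYP-D3(BJ)/def2-SVP in the gas phase by 1.5 kcal/mol, from 11.4 kcal/mol to 12.9 kcal/mol. Going from path 4 to path 1 lowers the barrier in electronic energy above the separated molecules at ωB97M-V/def2-TZVP//B3LYP-D3(BJ)/def2-SVP in the gas phase by 2.3 kcal/mol, from 13.7 kcal/mol to 11.4 kcal/mol. Path 2 and path 4 remain to be set side by side: the barrier in electronic energy above the separated molecules at ωB97M-V/def2-TZVP//B3LYP-D3(BJ)/def2-SVP in the gas phase on path 2, 12.3 kcal/mol, is lower than that on path 4, 13.7 kcal/mol. The whole series shows a range of 2.3 kcal/mol between the lowest and the highest value of the barrier in electronic energy above the separated molecules at ωB97M-V/def2-TZVP//B3LYP-D3(BJ)/def2-SVP in the gas phase in the series.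

How evenly do the two new bonds grow on the way to the transition state? In rising order of the synchronicity at the transition state: path 1, 0.86, and path 2, 0.88, about the same; path 4, 0.96, and path 3, 0.97, about the same. For the two paths that join C2 to C8, at the transition state of path 3, C2-C8 and N3-C7 are about equally far along, and at the transition state of path 4, C2-C8 and N3-C7 are about equally far along.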